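Notes to self on the ring contraction of `N[C:2]1=[N:3][C:6](=O)[NH:1]C1` to `N[C:2]1([N:3]=[C:6]=O)C[NH:1]1`. The forecaster thought at once of a migration of nitrogen from one carbon to its neighbour but one. That reading starts from what is drawn. In the reactant N1 is a ring nitrogen that carries a hydrogen. It is bonded to the carbonyl carbon C6 on one side and to the ring methylene on the other. C2 is the ring carbon with the exocyclic amino group, drawn with a double bond to N3, and N3 is bonded to C6 in turn. The ring has five members. In the product N1 sits in a three-membered ring with C2 and the methylene, and N3, C6 and the oxygen hang from C2 as an isocyanate group. With labels the step is `N[C:2]1=[N:3][C:6](=O)[NH:1]C1>>N[C:2]1([N:3]=[C:6]=O)C[NH:1]1`. So N1-C2 forms and N1-C6 breaks. C2-N3 drops to a single bond, and C6-N3 rises to a double bond.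

Now the forecast, made from the structures alone. The forecaster reasoned that the reactant is stabilised by conjugation running across N1, C6, the oxygen, N3 and C2. It reasoned that the product gives this up for a three-membered ring and a quaternary carbon bearing both the amino group and the isocyanate. The amino group was expected to help somewhat as N1 bonds to C2, and the isocyanate was thought to be a good leaving fragment. The forecaster judged that these helps would be outweighed by the cost of the small ring and the lost conjugation. A costly climb was therefore expected, and the saddle point should look like the product side. For the geometry, the forecaster argued that N1 starts close to C2 across the ring, so the new bond should already be fairly short at the saddle point. The bond from N1 to C6 should by then be stretched beyond a normal amide bond.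

On to the calculation, geometry before energy. The reacting atoms N1, C2, N3 and C6 form a ring of four atoms at the transition state, and the path has a single stage. The bond that closes the small ring comes first in my notes. The optimised saddle point has an N1-C2 distance of 1.95 Å at the transition state, to be set beside an N1-C2 distance of 1.47 Å at the product end of the path. The blind forecast of 1.65 Å for N1-C2 at the transition state is 0.30 Å shorter than the calculated value.

Next the bond that opens the old ring. It starts from an N1-C6 distance of 1.40 Å at the reactant end of the path, and the saddle point shows an N1-C6 distance of 2.19 Å at the transition state. On this second length, the forecast of 2.00 Å for N1-C6 is 0.19 Å shorter than the calculated value.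

How far have the bonds come in terms of bond order? A convention is needed here: by bond order is meant the Wiberg bond order in the IAO basis, by charge the IAO charge, at B3LYP-D3(BJ)/def2-SVP. On that scale, N1-C2 has covered 49% of the way to its product bond order at the transition state, and N1-C6 has covered 80% of the way to its product bond order. The two bonds that only change order are found as C2-N3 with a bond order of 1.08 and C6-N3 with a bond order of 1.64. Worth noting for N1 itself is its charge: -0.38 e on N1 at the reactant end of the path, then -0.58 e on N1 at the transition state. For the pair N1-C2 and N1-C6, the two forming and breaking bonds have made 65% of their change in bond order on average. As to where the saddle point lies on the path, the blind forecast that the transition state would be late holds: this is a late transition state.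

What remains is the energies. Their convention: barriers are counted from the minimum at the reactant end of the path; unless something else is named they are given in electronic energy, in the gas phase, at ωB97M-V/def2-TZVP//B3LYP-D3(BJ)/def2-SVP. Between the two ends the calculation finds a reaction energy of 43.1 kcal/mol in electronic energy between the minima at the two ends of the path at ωB97M-V/def2-TZVP//B3LYP-D3(BJ)/def2-SVP in the gas phase. The climb to the four-membered saddle point comes out as a barrier of 68.3 kcal/mol in electronic energy above the minimum at the reactant end of the path at ωB97M-V/def2-TZVP//B3LYP-D3(BJ)/def2-SVP in the gas phase. The blind forecast of 55.0 kcal/mol for the barrier in electronic energy above the minimum at the reactant end of the path at ωB97M-V/def2-TZVP//B3LYP-D3(BJ)/def2-SVP in the gas phase lies 13.3 kcal/mol under the calculated value.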